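We start at the reactant end of the path, with both molecules on the board exactly as drawn, and we read them atom by atom: `C1C[N+:5]([O-:4])=[CH:2]C1.CC(C)OC[C:7]#[CH:6]>>CC(C)OC[C:7]1=[CH:6][O:4][N:5]2CCC[C@H:2]21`

The step drawn here, read from left to right, is a 1,3-dipolar cycloaddition of a nitrone to an alkyne.

Take the left-hand molecule. It holds a ring of five atoms: N5, C2 and three methylene carbons. N5 bears a formal positive charge, and O4, bonded to N5, bears a formal negative charge. C2 carries one hydrogen and is drawn double-bonded to N5. Now the right-hand molecule. C6 is the terminal carbon with its hydrogen, and C7 carries a methylene group, whose next neighbour is the oxygen of an isopropyl ether. Between C6 and C7 we draw a triple bond.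

Let us compare the two sides of the arrow. Two bonds form, C2-C7 and O4-C6. C2-N5 drops to a single bond, and C7-C6 is drawn double on the right. Reading the drawn product, we find a new ring of five atoms, made of C2, N5, O4, C6 and C7, and it shares C2-N5 with the old ring. C2 is now a stereocentre.

The drawing tells us nothing more, so we walk along the path. On our board, the setting, unless another is named: electronic energy, B3LYP-D3(BJ)/def2-SVP, the gas phase, with a barrier measured from the complex of the two partners. For the bonds we also fix the terms: the bond orders are of Wiberg's kind, in the IAO basis and the charges are IAO charges.

Take the pair C2 and C7 and the pair O4 and C6, the atoms that the new bonds must join. 24% into the stretch of the path in which the bonds change, the electronic energy at B3LYP-D3(BJ)/def2-SVP in the gas phase stands at 12.2 kcal/mol above the complex of the two partners; C2-C7 is 2.43 Å long (bond order 0.15), O4-C6 is 2.24 Å long (0.17).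

Where does the transition state lie? The transition state comes at 42% of the stretch of the path in which the bonds change. How far have the bond changes come there? Judged by how far the bond changes have come at the transition state, 32% on average (under 40% early, over 60% late), the transition state is early; the per cent of the stretch says where it lies on the way, which is another measure. And how high is the climb to it? The climb comes out as a barrier of 15.4 kcal/mol at B3LYP-D3(BJ)/def2-SVP in the gas phase, in electronic energy, above the complex of the two partners. Beside it stands a barrier of 18.8 kcal/mol at ωB97M-V/def2-TZVP//B3LYP-D3(BJ)/def2-SVP in the gas phase, in electronic energy, above the complex of the two partners.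

Which of the two new bonds has come further at the transition state? C2-C7 and O4-C6 are about equally far along at the transition state. And do C2-C7 and O4-C6 change together, or one after the other? Along the path C2-C7 and O4-C6 change together.

Now we return to C2-C7 and O4-C6, beyond the saddle point. 98% into the stretch of the path in which the bonds change, the electronic energy at B3LYP-D3(BJ)/def2-SVP in the gas phase stands at 32.2 kcal/mol below the complex of the two partners; C2-C7 is 1.59 Å long (bond order 0.94), O4-C6 is 1.43 Å long (1.01). The path goes on beyond the point at 98% of that stretch: the energy there is still 9.8 kcal/mol above the minimum at the product end of the path. The calculation gives a -42.0 kcal/mol reaction energy at B3LYP-D3(BJ)/def2-SVP in the gas phase, in electronic energy, between the minima at the two ends of the path.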